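`CC(C)[C:5]#[N+:1][O-:4].C[C:8](F)=[CH2:7]>>CC(C)[C:5]1=[N:1][O:4][CH2:7][C@:8]1(C)F`

`CC(C)[C:5]#[N+:1][O-:4].CO[C:8](C)=[CH2:7]>>CO[C@@:8]1(C)[C:5](C(C)C)=[N:1][O:4][CH2:7]1`

Each of the two reactions drawn here, read from left to right, is a 1,3-dipolar cycloaddition of a nitrile oxide to an alkene.

Both reactions start from the same nitrile oxide: an isopropyl group on C5, C5 triply bonded to N1, and N1 bonded to O4, with a formal positive charge on N1 and a formal negative charge on O4. Both also use the same kind of partner, an alkene with a methylene end at C7 and a methyl group on its other carbon, C8. In the fluoro member and in the methoxy member alike, two bonds form: C5-C8 and O4-C7. No bond breaks outright. C8-C7 drops to a single bond, and C5-N1 drops from triple to double. The one group that is changed sits on C8: the fluoro member has a fluorine atom there, and the methoxy member has a methoxy group, attached through its oxygen. C8 is itself an atom that gains a bond, the new one to C5. Each product is a five-membered ring of C5, N1, O4, C7 and C8, with the formal charges gone. C5 keeps the isopropyl group and its double bond to N1, C7 is a ring methylene next to O4, and C8 carries the methyl group and the changed group.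

The zero of both barriers is the separated molecules; which barrier is the lower is said only for gaps over 1.0 kcal/mol; each structure is the one optimised at B3LYP-D3(BJ)/def2-SVP, whatever the level of its energy; the kind of energy and the medium stay the same throughout: electronic energy, in the gas phase.

At B3LYP-D3(BJ)/def2-SVP one finds a barrier of 14.2 kcal/mol for the fluoro member and of 15.3 kcal/mol for the methoxy member; the gap is 1.1 kcal/mol, and the lower barrier is the fluoro member's.

For the fluoro member the barrier at B3LYP-D3(BJ)/def2-TZVP is 17.4 kcal/mol, for the methoxy member it is 18.7 kcal/mol; the fluoro member's is the lower by 1.3 kcal/mol.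

Going from B3LYP-D3(BJ)/def2-SVP to B3LYP-D3(BJ)/def2-TZVP, the barrier of the fluoro member moves by +3.2 kcal/mol, that of the methoxy member by +3.4 kcal/mol: the gap (the methoxy member's barrier less the fluoro member's) goes from +1.1 kcal/mol to +1.3 kcal/mol and so moves by 0.2 kcal/mol.

Across 781 counted pairs of 884 reactions in this class, the sizes of the moves have these medians: 2.8 kcal/mol for a barrier, 0.3 kcal/mol for a gap; for eight of ten gaps the move is 0.7 kcal/mol or less; the order that is called at B3LYP-D3(BJ)/def2-SVP, in 445 pairs, stands at B3LYP-D3(BJ)/def2-TZVP in 378, is turned round in none and is too close to call in 67; the count holds this pair too.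

With a further pair of the class in view, the estimate of the gap at B3LYP-D3(BJ)/def2-TZVP is the gap at B3LYP-D3(BJ)/def2-SVP, to within 0.7 kcal/mol in eight cases of ten; a single barrier is another matter: its median move, 2.8 kcal/mol, is at least twice the gap's, 0.3 kcal/mol; these numbers are on the change of level alone, not on how true either level is.

This pair's gap moves by 0.2 kcal/mol, within the 0.7 kcal/mol that eight of ten keep; the fluoro member has the lower barrier at B3LYP-D3(BJ)/def2-SVP and at B3LYP-D3(BJ)/def2-TZVP alike: the order holds.

How often such an estimate holds was counted on some computed cases of the class; for further cases it may hold less often.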